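`CC[C:3](=[O:8])/[C:9](OC(F)(F)F)=[C:2](/C)[O:7][SiH3:4]`

A silyl group, Si4, sits on the enol oxygen O7, and O7 hangs on C2, which also carries a methyl group. C2 is double-bonded to C9, the carbon that bears the trifluoromethoxy group. Next along is C3, with an ethyl group and the ketone oxygen O8. The drawing in full: `CC[C:3](=[O:8])/[C:9](OC(F)(F)F)=[C:2](/C)[O:7][SiH3:4]>>CC/[C:3]([O:8][SiH3:4])=[C:9](\OC(F)(F)F)[C:2](C)=[O:7]`. O8-Si4 forms and O7-Si4 breaks. In the same step C3-C9 rises to a double bond, C2-O7 rises to a double bond, O8-C3 drops to a single bond and C9-C2 drops to a single bond. The step drawn here, read from left to right, is a 1,5-shift of a silyl group between the two oxygens of a silyl enol ether of a 1,3-dicarbonyl compound.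

The forecaster pictured O7, C2, C9, C3, O8 and Si4 closing into a ring, with silicon bound to both oxygens at once. It reasoned that silicon expands its coordination readily, so the shift should run in one stage with no intermediate. It expected neither O8-Si4 nor O7-Si4 to lead, with the two changing together. The forecaster judged the ethyl on C3 and the methyl on C2 nearly equivalent, so the transition state should be central. The forecaster reasoned that the trifluoromethoxy group on C9 would have a small net effect on the barrier. It guessed the height from the general behaviour of shifts of this kind.

Now follow the silyl group along the path. The level is B3LYP-D3(BJ)/def2-SVP in the gas phase and the energies are given in electronic energy, unless something else is named; a barrier is counted from the minimum at the reactant end of the path. Charges are IAO charges and bond orders are Wiberg bond orders in the IAO basis. Watch O8-Si4 and O7-Si4 on the way up: at 24% of the stretch of the path in which the bonds change the electronic energy at B3LYP-D3(BJ)/def2-SVP in the gas phase is 1.6 kcal/mol above the minimum at the reactant end of the path, with O8-Si4 at 2.08 Å (bond order 0.29), O7-Si4 at 1.78 Å (0.61).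

Where does the transition state lie? The transition state comes at 52% of the stretch of the path in which the bonds change.

The height of the climb comes out as a barrier of 5.9 kcal/mol in electronic energy above the minimum at the reactant end of the path at ωB97M-V/def2-TZVP//B3LYP-D3(BJ)/def2-SVP in the gas phase. The path's own figure is a barrier of 5.6 kcal/mol in electronic energy above the minimum at the reactant end of the path at B3LYP-D3(BJ)/def2-SVP in the gas phase. The blind forecast of 21.0 kcal/mol for the barrier in electronic energy above the minimum at the reactant end of the path at B3LYP-D3(BJ)/def2-SVP in the gas phase lies 15.4 kcal/mol over the calculated value. As for its place on the way, the blind forecast that the transition state would be central holds: the two forming and breaking bonds have made 50% of their change in bond order at the transition state, on average: by that measure (under 40% early, over 60% late) it is central; where it lies on the way, in per cent of the stretch, is another measure. The blind forecast that the path would run in one stage holds: the path runs in one stage.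

Do the two bonds on silicon change together or one after the other? The forecast that the two bonds would change together along the path is left without a verdict here.

Look at Si4 once more: at 52% of the stretch of the path in which the bonds change the electronic energy at B3LYP-D3(BJ)/def2-SVP in the gas phase is 5.6 kcal/mol above the minimum at the reactant end of the path, with O8-Si4 at 1.90 Å (bond order 0.47), O7-Si4 at 1.90 Å (0.47). At 52% of that stretch the path is not yet at its end: the energy there lies 4.9 kcal/mol above the minimum at the product end of the path. The calculation gives a reaction energy of 0.7 kcal/mol in electronic energy between the minima at the two ends of the path at B3LYP-D3(BJ)/def2-SVP in the gas phase.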